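`[H]/N=[C:5](\C)[C:1](=O)/[C:2](C)=[CH:8]/O`

How high is the barrier of this step, and what margin do I keep on a further step of the same sort?

The ring of atoms in which the bonds change has four members at the saddle point, C1, C5, C2 and C8, and the reaction as drawn is `[H]/N=[C:5](\C)[C:1](=O)/[C:2](C)=[CH:8]/O>>[H]/N=[C:5](\C)[C:2]1(C)[C:1](=O)[CH:8]1O`. A class here gathers steps in which the same bonds change; in this step two carbon-carbon bonds form, a carbon-carbon bond breaks and a carbon-carbon double bond becomes a single bond; its fellow members are steps that start from one molecule, from a public data set, recomputed here. The sorting looks at the changing bonds and at which of them share an atom, at nothing beyond in the molecule; the members hold up to 10 non-hydrogen atoms.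

Let us read the reactant from one end of its open chain to the other. C5 is the carbon of an imine: it carries a methyl group and a double bond to a nitrogen that bears a hydrogen. C5 is joined to C1, the carbon of a ketone. C1 is joined to C2, which carries a methyl group and a double bond to C8. C8 ends the chain with a hydroxyl group and one hydrogen, and this end of the molecule is an enol.

Now the changes. C1-C5 breaks. C5-C2 forms, a new bond from the imine carbon to C2. C1-C8 forms as well, and C2-C8 drops to a single bond. The product is a cyclopropanone, with a new three-membered ring of C1, C2 and C8. Outside that ring, C2 now bears its methyl group and the imine carbon C5, while C8 bears the hydroxyl group.

The two barriers are taken from the minimum at the reactant end of the path; one level serves throughout, B3LYP-D3(BJ)/def2-SVP in the gas phase, for geometries and harmonic frequencies too; in this class one molecule passes through the saddle point. The energy that vibrations keep at absolute zero, the zero-point energy, differs between starting point and saddle point: that difference is added to the electronic barrier. A correction of -3.8 kcal/mol leads from this step's barrier of 97.6 kcal/mol in electronic energy to 93.8 kcal/mol with zero-point energy. -2.0 kcal/mol is the median correction over 257 of the class's steps, and -3.1 kcal/mol to -1.3 kcal/mol holds four in five of them; the step told here lies under that range. On a further step of the class take 2.0 kcal/mol off the electronic barrier and keep a margin of 1.1 kcal/mol: that held in at least four of five counted steps. On this step the rule predicts 95.6 kcal/mol, the calculation finds 93.8 kcal/mol, 1.8 kcal/mol away, outside the margin.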